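Begin with the starting structure, `CC(C)(C)O/[CH:3]=[CH:8]/[O:4][CH2:2][CH:1]=[CH2:9]`, and ask which groups sit on the reacting atoms. C3 carries a tert-butoxy group and is joined by a double bond to C8. C8 carries O4, the ether oxygen, and O4 is joined to C2, the methylene end of an allyl group. Next to C2 stands C1, and C1 is joined by a double bond to the terminal methylene carbon C9. The allyl chain carries no substituent at all.

What has to happen? Set the two sides next to each other: `CC(C)(C)O/[CH:3]=[CH:8]/[O:4][CH2:2][CH:1]=[CH2:9]>>CC(C)(C)O[C@H:3]([CH2:9][CH:1]=[CH2:2])[CH:8]=[O:4]`. C3-C9 forms and O4-C2 breaks. C8-O4 rises to a double bond and C2-C1 rises to a double bond. C3-C8 drops to a single bond and C1-C9 drops to a single bond. You end up with `[CH2:2]=[CH:1][CH2:9][C@H:3]([CH:8]=[O:4])OC(C)(C)C`, an aldehyde with C8 as its carbonyl carbon and C3 as a new stereocentre bearing the tert-butoxy group and the allyl chain.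

So where is the fork, if the bonds are the same on both paths? It lies in the shape. The reacting atoms form a ring of six atoms at the transition state, running through C3, C8, O4, C2, C1 and C9. One path goes through a boat, the other through a chair.

What would you expect from the structures alone? The forecaster reasoned that the chair would stagger all six atoms against their neighbours. It argued that the boat would force the two three-atom fragments to eclipse each other. The forecaster judged that this cost would apply whatever the substituents. It thought that the tert-butyl group would be a remote spectator in both shapes. The forecaster assumed that nothing in this open chain would constrain it toward the boat. The forecaster expected that the chair transition state would lie below the boat one, and that the alkoxy group on C3 would slightly enlarge the gap between them.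

Unless something else is named, an energy here is an electronic energy at ωB97M-V/def2-TZVP on geometries from B3LYP-D3(BJ)/def2-SVP in the gas phase, and a barrier is counted from the reactant at its lowest located minimum. On the order of the two paths, the blind forecast that the chair path would have the lower barrier holds: the barrier in electronic energy above the reactant at its lowest located minimum at ωB97M-V/def2-TZVP//B3LYP-D3(BJ)/def2-SVP in the gas phase on the chair path, 29.0 kcal/mol, is lower than that on the boat path, 34.9 kcal/mol. The blind forecast of 6.0 kcal/mol for the gap by which the chair path would lie below the other, both barriers taken in electronic energy above the reactant at its lowest located minimum at ωB97M-V/def2-TZVP//B3LYP-D3(BJ)/def2-SVP in the gas phase, came out 0.1 kcal/mol too large, which counts as a hit. Side by side, the barrier in electronic energy above the reactant at its lowest located minimum at ωB97M-V/def2-TZVP//B3LYP-D3(BJ)/def2-SVP in the gas phase of the chair path lies 5.9 kcal/mol below that of the boat path, and the chair path is favoured over the boat path, of the paths computed.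

And where does each path end? Both finish at the same aldehyde. The reaction energy in electronic energy between the separate, relaxed molecules of the two sides at ωB97M-V/def2-TZVP//B3LYP-D3(BJ)/def2-SVP in the gas phase on the boat path, -20.0 kcal/mol, and that on the chair path, -20.0 kcal/mol, are about the same.

Now go to the saddle points themselves. For what you meet there, charges are IAO charges and bond orders are Wiberg bond orders in the IAO basis, at B3LYP-D3(BJ)/def2-SVP. How far has each path come at its top? The transition state is central in both paths.

Then take the two bonds that are made and broken, C3-C9 and O4-C2, in each shape. Begin with the boat: O4-C2 is further along than C3-C9 at the boat transition state. Turn to the chair, and at the chair transition state, O4-C2 is further along than C3-C9.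

What else can you lay beside each other at the two saddle points? The two paths are about the same in the mean share of their change in bond order that the two forming and breaking bonds have made, the charge on C3, the charge on O4, the charge on C2 and the charge on C9, all at the transition state.

Where do the two shapes part, then? Ask how evenly the bonds change on each path. The synchronicity at the boat transition state, 0.54, is smaller than that at the chair transition state, 0.67.

One question remains: what do the two paths show at the level of the geometries themselves? The barrier in electronic energy above the reactant at its lowest located minimum at B3LYP-D3(BJ)/def2-SVP in the gas phase on the boat path, 27.1 kcal/mol, is higher than that on the chair path, 22.9 kcal/mol.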